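`COC(OC)[C:5](=[CH2:3])[CH2:1][N+:7](C)(C)[O-:6]`

Two methyl groups, the oxide oxygen O6 and the allylic methylene C1 sit on the positively charged nitrogen N7 in the step as drawn, `COC(OC)[C:5](=[CH2:3])[CH2:1][N+:7](C)(C)[O-:6]>>COC(OC)[C:5]([CH2:3][O:6][N:7](C)C)=[CH2:1]`. As drawn, from left to right, this step is a [2,3]-Meisenheimer rearrangement of an allylic amine oxide. In the reactant the formal charges stand on neighbouring atoms: positive on N7, negative on O6. C1 is joined to C5, and C5 carries a double bond to the terminal methylene C3. C5 also bears a carbon with one hydrogen and two methoxy groups. C1 and C3 each carry two hydrogens, with no further substituent at either end of the allyl unit. O6 bonds to the other end of that unit: C3-O6 forms, and C1-N7 breaks. In the same step C3-C5 drops to a single bond and C5-C1 rises to a double bond. The product `[CH2:1]=[C:5]([CH2:3][O:6][N:7](C)C)C(OC)OC` carries no formal charges: C3 is now a methylene bearing O6, N7 is an amine nitrogen with O6 and two methyl groups, and C1 is the terminal methylene of the new double bond. Gas phase, electronic energies, barriers from the reactant at its lowest located minimum; the geometries come from B3LYP-D3(BJ)/def2-SVP. From B3LYP/def2-SVP to B3LYP-D3(BJ)/def2-SVP this step's barrier goes from 13.9 kcal/mol to 12.4 kcal/mol: by -1.5 kcal/mol. In its class 91 steps are computed alike, median move -0.5 kcal/mol; eight of ten are found in the span from -1.2 kcal/mol to +0.2 kcal/mol: this step lies under the lower end of that span. The class's median move, -0.5 kcal/mol, is slight, and the allowance is what counts; the class's median added to the barrier at B3LYP/def2-SVP estimates the barrier at B3LYP-D3(BJ)/def2-SVP for a next step computed alike, 0.7 kcal/mol being the allowance: in eight of ten cases or more a counted step stayed within the allowance. Left as they are, this step's two barriers are 1.5 kcal/mol apart; the median puts the sum at 13.4 kcal/mol, a distance of 1.0 kcal/mol: outside the allowance. This step belongs to the 91 steps counted. This step's barrier is better taken from ωB97M-V/def2-TZVP, which on the same geometries gives 23.5 kcal/mol.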